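I start with the drawing. The reaction is `C[C:9]#[N+:3][CH2-:5].C[C:4](C)=[CH:7]C1CC1>>C[C:9]1=[N:3][CH2:5][C@@H:7](C2CC2)[C:4]1(C)C`. The first reactant, `[CH2-:5][N+:3]#[C:9]C`, has a methylene end at C5, a nitrogen at N3, and C9 with its methyl group. As drawn, C5 carries the negative charge and N3 the positive one. The alkene `C[C:4](C)=[CH:7]C1CC1` has two methyl groups on C4 and a cyclopropyl group on C7. In the other member the alkene is `C[C:4](C)=[CH:7]C(F)(F)F`, with a trifluoromethyl group on C7. That group is the one change. It stands directly on C7, an atom that gains a bond. Two bonds must form: C9-C4 and C5-C7. C4-C7 drops to a single bond, and N3-C9 drops from a triple to a double bond. The ring then holds C4, C5, C7, N3 and C9.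

The forecaster reasoned that C5 would attack C7 as a carbanion-like end. It reasoned that a more electron-poor alkene would give this dipole a reduced barrier. It thought the trifluoromethyl group would pull density out of the double bond. It thought C7 would become more electrophilic as well, which is probably mistaken, since that group mainly makes the far carbon, C4, more electrophilic. It argued that the bent ring bonds of the cyclopropyl group would act as a mild donor. That should make the cyclopropyl alkene a poorer partner. The forecaster expected the trifluoromethyl member to have the lower barrier, and it guessed a size for the gap.

Energies next: unless something else is named, barriers are counted from the separated molecules and given in electronic energy, in the gas phase, at ωB97M-V/def2-TZVP//B3LYP-D3(BJ)/def2-SVP. The blind forecast that the trifluoromethyl member would have the lower barrier holds: the barrier in electronic energy above the separated molecules at ωB97M-V/def2-TZVP//B3LYP-D3(BJ)/def2-SVP in the gas phase for the trifluoromethyl member, 4.0 kcal/mol, is lower than that for the cyclopropyl member, 10.1 kcal/mol. Then the size of that gap: the barrier in electronic energy above the separated molecules at ωB97M-V/def2-TZVP//B3LYP-D3(BJ)/def2-SVP in the gas phase of the cyclopropyl member lies 6.1 kcal/mol above that of the trifluoromethyl member. The blind forecast of 2.5 kcal/mol for the gap by which the trifluoromethyl member would lie below the other, both barriers taken in electronic energy above the separated molecules at ωB97M-V/def2-TZVP//B3LYP-D3(BJ)/def2-SVP in the gas phase, came out 3.6 kcal/mol too small.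

I fix those figures and turn to the two transition states. By bond order is meant the Wiberg bond order in the IAO basis, by charge the IAO charge, at B3LYP-D3(BJ)/def2-SVP. Where on the path does each one stand? The transition state is early in both members. How do the two new bonds stand in the cyclopropyl member? At the transition state of the cyclopropyl member, C9-C4 and C5-C7 are about equally far along. Now I set the members side by side: the two members are about the same in the share of its change in bond order that C9-C4 has made, the share of its change in bond order that C5-C7 has made, the charge on C9 and the charge on C5, all at the transition state.

I spend my attention on the alkene carbons. I take C7 now, the atom carrying the change. The charge on C7 at the transition state of the trifluoromethyl member, -0.28 e, is more negative than that at the transition state of the cyclopropyl member, -0.18 e. Then I move to its partner in the double bond, C4. The charge on C4 at the transition state of the trifluoromethyl member, 0.05 e, is more positive than that at the transition state of the cyclopropyl member, 0.02 e.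

Where does the step end? The reaction energy in electronic energy between the separate, relaxed molecules of the two sides at ωB97M-V/def2-TZVP//B3LYP-D3(BJ)/def2-SVP in the gas phase for the cyclopropyl member, -76.5 kcal/mol, is higher than that for the trifluoromethyl member, -78.4 kcal/mol.

One pair of barriers remains. The barrier in electronic energy above the separated molecules at B3LYP-D3(BJ)/def2-SVP in the gas phase for the trifluoromethyl member, 0.4 kcal/mol, is lower than that for the cyclopropyl member, 7.3 kcal/mol.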